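`COC(=O)C[N+:5](=[CH2:6])[O-:8].O=C1OC[CH:3]=[CH:4]1`

Notes on the four cycloadditions, starting from the drawings. In every member one partner is the unsaturated lactone `O=C1[CH:4]=[CH:3]CO1`: C4 sits next to the lactone carbonyl carbon, and C3 sits next to the ring methylene that carries the ring oxygen. The other partner is a nitrone. Its C6 is a bare methylene end, double-bonded to N5, and O8 is the negatively charged oxygen on the positively charged N5. For one member, the whole change is `COC(=O)C[N+:5](=[CH2:6])[O-:8].O=C1OC[CH:3]=[CH:4]1>>COC(=O)C[N:5]1[CH2:6][C@H:3]2COC(=O)[C@H:4]2[O:8]1`.

What has to happen is the same everywhere. C6-C3 forms, and O8-C4 forms. C3-C4 drops to a single bond, and C6-N5 drops to a single bond. N5, C6, C3, C4 and O8 make up the ring of five atoms at the transition state. The product has a new five-membered ring that shares C3 and C4 with the lactone ring.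

Only the group on N5 changes: `[CH2:6]=[N+:5]([O-:8])CC(=O)OC` has (methoxycarbonyl)methyl, `[CH2:6]=[N+:5]([O-:8])CC` ethyl, `[CH2:6]=[N+:5]([O-:8])C1CC1` cyclopropyl and `C=CC[N+:5](=[CH2:6])[O-:8]` allyl. The carbon attached to N5 is two bonds from both C6 and O8. Three of the groups reach N5 through a methylene carbon: ethyl has a methyl group on that methylene, allyl a vinyl group, and (methoxycarbonyl)methyl an ester group. Cyclopropyl stands apart as drawn, with a ring carbon bonded directly to N5.

The forecaster reasoned that the nitrone would donate electrons from its occupied pi system into the empty pi orbital of the alkene. It reasoned that a richer nitrone should meet a lower barrier and that a drained nitrogen should raise it. The forecaster judged that the plain unbranched ethyl group would give the richest nitrone and the lowest barrier. Allyl should come just above ethyl, with the vinyl group pulling a little density away by induction. Cyclopropyl should come third, with conjugation of its bent bonds steadying the reactant and being lost as N5 pyramidalizes. The forecaster expected the ester group one carbon from N5 to leave the poorest nitrone and the highest barrier of the four.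

Now the calculation. Barriers are counted from the separated molecules; unless something else is named they are given in electronic energy, in the gas phase, at ωB97M-V/def2-TZVP//B3LYP-D3(BJ)/def2-SVP. Each member's transition state is the exo one; the endo paths are not compared here. The blind forecast that the barriers would rise in the order the ethyl member, the allyl member, the cyclopropyl member and the (methoxycarbonyl)methyl member does not hold: in rising order of the barrier in electronic energy above the separated molecules at ωB97M-V/def2-TZVP//B3LYP-D3(BJ)/def2-SVP in the gas phase: the (methoxycarbonyl)methyl member, 11.5 kcal/mol; the allyl member, 13.3 kcal/mol, and the ethyl member, 13.7 kcal/mol, and the cyclopropyl member, 13.8 kcal/mol, about the same. Across the four, the calculation finds a range of 2.3 kcal/mol between the lowest and the highest value of the barrier in electronic energy above the separated molecules at ωB97M-V/def2-TZVP//B3LYP-D3(BJ)/def2-SVP in the gas phase in the series. Beside it stands a range of 3.4 kcal/mol between the lowest and the highest value of the barrier in electronic energy above the separated molecules at B3LYP-D3(BJ)/def2-SVP in the gas phase in the series.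

What about the reaction energy from member to member? In rising order of the reaction energy in electronic energy between the separate, relaxed molecules of the two sides at ωB97M-V/def2-TZVP//B3LYP-D3(BJ)/def2-SVP in the gas phase: the allyl member, -30.9 kcal/mol, and the (methoxycarbonyl)methyl member, -30.6 kcal/mol, and the cyclopropyl member, -30.3 kcal/mol, and the ethyl member, -30.1 kcal/mol, about the same.

Then the geometry of the saddle point, one forming bond at a time. For the carbon-carbon bond, in rising order of the length of C6-C3 at the transition state: the cyclopropyl member, 2.02 Å; the allyl member, 2.08 Å, and the ethyl member, 2.08 Å, and the (methoxycarbonyl)methyl member, 2.09 Å, about the same. For the carbon-oxygen bond, in rising order of the length of O8-C4 at the transition state: the allyl member, 2.15 Å, and the ethyl member, 2.16 Å, and the (methoxycarbonyl)methyl member, 2.17 Å, about the same; the cyclopropyl member, 2.21 Å.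

The lengths leave one thing to ask: how far has each new bond come? Bond orders are Wiberg bond orders in the IAO basis, at B3LYP-D3(BJ)/def2-SVP. Taking the members in turn, C6-C3 has covered 46% of the way to its product bond order at the transition state of the (methoxycarbonyl)methyl member, and O8-C4 has covered 34% of the way to its product bond order. The transition state of the (methoxycarbonyl)methyl member is early. Ethyl is next: C6-C3 has covered 46% of the way to its product bond order at the transition state of the ethyl member, and O8-C4 has covered 33% of the way to its product bond order. The transition state of the ethyl member is early. On to cyclopropyl, where C6-C3 has covered 50% of the way to its product bond order at the transition state of the cyclopropyl member, and O8-C4 has covered 32% of the way to its product bond order. At the transition state of the cyclopropyl member, C6-C3 is further along than O8-C4, and the transition state of the cyclopropyl member is central. For allyl, C6-C3 has covered 46% of the way to its product bond order at the transition state of the allyl member, and O8-C4 has covered 34% of the way to its product bond order. The transition state of the allyl member is central.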